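`n1[cH:9][o:3][nH:2]1`

Only one bond has to break here, C9-O3, and as drawn no new bond is made in return. The starting material `n1[cH:9][o:3][nH:2]1` is a four-membered ring in which O3 sits between C9 and N2, and N2 carries a hydrogen. Cutting C9-O3 opens that ring. What is left is the open chain `[N+](#[CH:9])[NH:2][O-:3]`: C9 ends up at one terminus, triply bonded to a positively charged nitrogen, that nitrogen is joined to N2, and N2 still holds O3, which now bears the negative charge. The whole step reads `n1[cH:9][o:3][nH:2]1>>[N+](#[CH:9])[NH:2][O-:3]`.

A neutral ring turns into a chain with separated formal charges. How high is the barrier for such an opening? And how does the answer depend on the method chosen to evaluate it? The saddle point and the minima on either side of it were located at B3LYP-D3(BJ)/def2-SVP, and the other methods were applied as single points on those structures.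

A word on conventions comes ahead of any energy: what follows is electronic energy at B3LYP-D3(BJ)/def2-SVP in the gas phase wherever nothing else is named, with each barrier counted from the minimum at the reactant end of the path.

For the ring opening, the calculation finds that with the saddle point and the minima on both sides kept as optimised at B3LYP-D3(BJ)/def2-SVP, the barrier in electronic energy above the minimum at the reactant end of the path in the gas phase comes to 51.2 kcal/mol at B3LYP-D3(BJ)/def2-SVP, 51.5 kcal/mol at B3LYP/def2-SVP and 61.3 kcal/mol at M06-2X/def2-TZVP.

The energy of the open chain relative to the ring is the next thing to ask about. At the geometry's own level the step has a reaction energy in electronic energy between the minima at the two ends of the path at B3LYP-D3(BJ)/def2-SVP in the gas phase that comes to 34.2 kcal/mol. Leaving the dispersion term out, one gets a reaction energy in electronic energy between the minima at the two ends of the path at B3LYP/def2-SVP//B3LYP-D3(BJ)/def2-SVP in the gas phase that comes to 34.3 kcal/mol. The third method yields a reaction energy in electronic energy between the minima at the two ends of the path at M06-2X/def2-TZVP//B3LYP-D3(BJ)/def2-SVP in the gas phase that comes to 45.9 kcal/mol.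

Now the differences in the barrier, measured against the level of the geometries. On the dispersion correction, at B3LYP-D3(BJ)/def2-SVP, in electronic energy, the D3(BJ) dispersion term moves the barrier, counted from the minimum at the reactant end of the path, by 0.3 kcal/mol, which counts as about the same. As for the third method, set against B3LYP-D3(BJ)/def2-SVP, M06-2X/def2-TZVP//B3LYP-D3(BJ)/def2-SVP raises the barrier, counted from the minimum at the reactant end of the path, by 10.1 kcal/mol, both in electronic energy in the gas phase.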